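Two bonds have to be made in `C/[N+:8]([O-:6])=[CH:2]/c1cccs1.C1CC[C:5](=[S:3])C1>>C[N:8]1[O:6][C:5]2(CCCC2)[S:3][C@H:2]1c1cccs1`: C2-S3 and O6-C5. C2-N8 drops to a single bond, and S3-C5 drops to a single bond. On the left, C2 carries the thiophene ring, N8 carries the methyl group and a formal positive charge, and O6 carries a formal negative charge. In the partner, C5 belongs to a carbon ring of five atoms and holds S3 by a double bond. In the product, N8, O6, C5, S3 and C2 make up a new ring of five atoms, and C5 belongs to both rings.

The step drawn here, read from left to right, is a 1,3-dipolar cycloaddition of a nitrone to a thiocarbonyl group.

The saddle point and the minima on both sides were optimised at B3LYP-D3(BJ)/def2-SVP, and every other level here is a single point on those structures. How high is the barrier at the geometry's own level? What does each of the other levels give for that same saddle point? For what comes next, unless the sentence names something else, read every energy as electronic energy at B3LYP-D3(BJ)/def2-SVP in the gas phase and every barrier as measured from the complex of the two partners.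

The geometry's own level puts the climb at a barrier of 12.9 kcal/mol at B3LYP-D3(BJ)/def2-SVP in the gas phase, in electronic energy, above the complex of the two partners. One single point differs in basis set alone and comes out with a barrier of 12.5 kcal/mol at B3LYP-D3(BJ)/6-31G(d)//B3LYP-D3(BJ)/def2-SVP in the gas phase, in electronic energy, above the complex of the two partners. Keeping the basis set and taking another functional, the calculation gives a barrier of 10.7 kcal/mol at PBE0-D3(BJ)/def2-SVP//B3LYP-D3(BJ)/def2-SVP in the gas phase, in electronic energy, above the complex of the two partners. The remaining two levels differ from the geometry's own in functional and basis set alike. One of them yields a barrier of 13.4 kcal/mol at ωB97M-V/def2-TZVP//B3LYP-D3(BJ)/def2-SVP in the gas phase, in electronic energy, above the complex of the two partners. The other yields a barrier of 15.5 kcal/mol at ωB97X-D/6-311+G(d,p)//B3LYP-D3(BJ)/def2-SVP in the gas phase, in electronic energy, above the complex of the two partners.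

What separates the two ends of the path? The geometry's own level has a -3.3 kcal/mol reaction energy at B3LYP-D3(BJ)/def2-SVP in the gas phase, in electronic energy, between the minima at the two ends of the path. The basis-set single point has a -4.0 kcal/mol reaction energy at B3LYP-D3(BJ)/6-31G(d)//B3LYP-D3(BJ)/def2-SVP in the gas phase, in electronic energy, between the minima at the two ends of the path. Next in the same order comes a -10.4 kcal/mol reaction energy at PBE0-D3(BJ)/def2-SVP//B3LYP-D3(BJ)/def2-SVP in the gas phase, in electronic energy, between the minima at the two ends of the path, and then a -12.3 kcal/mol reaction energy at ωB97M-V/def2-TZVP//B3LYP-D3(BJ)/def2-SVP in the gas phase, in electronic energy, between the minima at the two ends of the path. The last level has a -7.8 kcal/mol reaction energy at ωB97X-D/6-311+G(d,p)//B3LYP-D3(BJ)/def2-SVP in the gas phase, in electronic energy, between the minima at the two ends of the path.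

How far does each barrier sit from the geometry's own value? Taking the levels in the same order, from B3LYP-D3(BJ)/def2-SVP to B3LYP-D3(BJ)/6-31G(d)//B3LYP-D3(BJ)/def2-SVP the barrier, counted from the complex of the two partners, moves by 0.4 kcal/mol: the two values count as about the same; both barriers are in electronic energy in the gas phase. For the next level, from B3LYP-D3(BJ)/def2-SVP to PBE0-D3(BJ)/def2-SVP//B3LYP-D3(BJ)/def2-SVP the barrier, counted from the complex of the two partners, falls by 2.2 kcal/mol; both barriers are in electronic energy in the gas phase. The third single point brings us to this: from B3LYP-D3(BJ)/def2-SVP to ωB97M-V/def2-TZVP//B3LYP-D3(BJ)/def2-SVP the barrier, counted from the complex of the two partners, moves by 0.5 kcal/mol: the two values count as about the same; both barriers are in electronic energy in the gas phase. Finally, from B3LYP-D3(BJ)/def2-SVP to ωB97X-D/6-311+G(d,p)//B3LYP-D3(BJ)/def2-SVP the barrier, counted from the complex of the two partners, rises by 2.6 kcal/mol; both barriers are in electronic energy in the gas phase.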